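`C[CH2:5][CH3:7].[H]/[N:9]=[N:4]\[H]`

Six atoms carry the whole change, and at the saddle point they close into a ring: C5, H5, N4, N9, H7 and C7. The step is `C[CH2:5][CH3:7].[H]/[N:9]=[N:4]\[H]>>C[CH:5]=[CH2:7].[NH2:9][NH2:4]`. Propane, `CCC`, meets the diazene `[H]/N=N\[H]` and hands over two hydrogen atoms from neighbouring carbons.

What happens to each bond of that ring? Reading the drawn structures, H5-N4 forms and H7-N9 forms. On the carbon side, C5-H5 breaks and C7-H7 breaks. C5-C7 rises to a double bond, which leaves `C=CC`. N4-N9 drops to a single bond, which leaves `NN`. Two bonds form, two break, and two change their order.

Where do the geometries come from? The saddle point and the minima on both sides were optimised at B3LYP-D3(BJ)/def2-SVP in the gas phase. The two further levels are single points on those structures.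

How is the energy counted? Throughout, what follows is electronic energy at B3LYP-D3(BJ)/def2-SVP in the gas phase wherever nothing else is named, with each barrier counted from the separated molecules.

How much does the barrier move when the level changes, and in which direction? How does the reaction energy respond to the same changes? These questions are taken one level after another, starting with the level that shares its name and basis set with the geometry's own.

What does that change of level do to the barrier? According to the calculation, in electronic energy in the gas phase, the change from B3LYP-D3(BJ)/def2-SVP to B3LYP/def2-SVP//B3LYP-D3(BJ)/def2-SVP raises the barrier, counted from the separated molecules, by 3.9 kcal/mol.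

And the step to the remaining level? Here, in electronic energy in the gas phase, the change from B3LYP-D3(BJ)/def2-SVP to ωB97M-V/def2-TZVP//B3LYP-D3(BJ)/def2-SVP raises the barrier, counted from the separated molecules, by 11.0 kcal/mol.

How high, then, is the barrier itself at each level? In the same order, with the saddle point and the minima on both sides kept as optimised at B3LYP-D3(BJ)/def2-SVP, the barrier in electronic energy above the separated molecules in the gas phase comes to 34.1 kcal/mol at B3LYP-D3(BJ)/def2-SVP, 38.0 kcal/mol at B3LYP/def2-SVP and 45.1 kcal/mol at ωB97M-V/def2-TZVP.

What of the balance between the two sides, propane and the diazene against propene and hydrazine? The geometry's own level yields a 0.9 kcal/mol reaction energy in electronic energy between the separate, relaxed molecules of the two sides at B3LYP-D3(BJ)/def2-SVP in the gas phase. The second level has a 0.5 kcal/mol reaction energy in electronic energy between the separate, relaxed molecules of the two sides at B3LYP/def2-SVP//B3LYP-D3(BJ)/def2-SVP in the gas phase. For the third level the computed value is a -1.0 kcal/mol reaction energy in electronic energy between the separate, relaxed molecules of the two sides at ωB97M-V/def2-TZVP//B3LYP-D3(BJ)/def2-SVP in the gas phase.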